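In `C[SiH:7](C)[CH2:3][C:9](c1ccoc1)=[O:4]>>C[SiH:7](C)[O:4][C:9](c1ccoc1)=[CH2:3]` one bond has to be made, Si7-O4, and one has to be broken, Si7-C3. As drawn, from left to right, this step is a 1,3-shift of a silyl group from carbon to oxygen.

The reactant, `C[SiH:7](C)[CH2:3][C:9](=[O:4])c1ccoc1`, is a ketone with a silyl group on the carbon next to its carbonyl carbon. Si7 bears two methyl groups, one hydrogen and C3. C3 is a methylene carbon standing between Si7 and C9, and its two hydrogens are its only other substituents. C9 is the carbonyl carbon: it carries the double bond to O4, the single bond to C3 and a single bond to a furan ring. That ring has five atoms, four carbons and one oxygen. The ring carbon attached to C9 has two ring carbons as its neighbours in the ring, and the ring oxygen stands one atom further on. O4 is bonded to C9 alone in the reactant. The four reacting atoms form the open chain Si7, C3, C9, O4, with the silicon at one end and the oxygen at the other.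

Si7 keeps its two methyl groups and its hydrogen, and the furan ring stays on C9. C3-C9 rises to a double bond, and C9-O4 drops to a single bond. No ring is made or opened in this step as drawn. The product, `[CH2:3]=[C:9]([O:4][SiH:7](C)C)c1ccoc1`, is a silyl enol ether. O4 now links Si7 to C9, C3 is a terminal methylene carbon, and C9 bears C3, O4 and the furan ring.

Geometries from B3LYP-D3(BJ)/def2-SVP; on them electronic energies in the gas phase, barriers from the reactant at its lowest located minimum. Between B3LYP-D3(BJ)/def2-SVP and B3LYP-D3(BJ)/def2-TZVP this step's barrier moves by -1.8 kcal/mol: from 32.1 kcal/mol to 30.3 kcal/mol. Of its class 118 steps are computed alike: for them that move has a median of -1.6 kcal/mol, and eight of ten lie between -2.1 kcal/mol and -1.2 kcal/mol: this step lies inside that span. Add the class's median to a barrier at B3LYP-D3(BJ)/def2-SVP: in eight of ten or more of these steps the sum lay within 0.5 kcal/mol of the barrier at B3LYP-D3(BJ)/def2-TZVP; on a next step of the class allow for as much. This step's own sum, 30.5 kcal/mol, misses its barrier at B3LYP-D3(BJ)/def2-TZVP by 0.2 kcal/mol: within the allowance; with nothing added the two barriers lie 1.8 kcal/mol apart; this step is itself among the 118 steps counted.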